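Start with what sits on the reacting atoms in this reaction: `Clc1cccc(/[CH:1]=[S+:5]/[O-:4])c1.FC(F)(F)[C:9]#[CH:3]>>FC(F)(F)[C:9]1=[CH:3][O:4][S:5][C@@H:1]1c1cccc(Cl)c1`. The step drawn here, read from left to right, is a 1,3-dipolar cycloaddition of a sulfine (a thiocarbonyl oxide) to an alkyne.

What do you see on the left? The sulfine offers a chain of three atoms: C1, S5 and O4. C1 carries one hydrogen and an aryl ring, a phenyl ring with a chlorine at the meta position. C1 is double-bonded to S5, and S5 is bonded to O4. As drawn, S5 bears a positive formal charge and O4 a negative one. The other molecule is the alkyne, with its triple bond between C9 and C3. Which end carries what? C9 carries the trifluoromethyl group, and C3 carries a single hydrogen.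

Now, which atoms join? Read the labels on the right of the arrow. Two bonds form: C1-C9 and O4-C3. So the aryl-bearing carbon of the sulfine meets the trifluoromethyl-bearing carbon of the alkyne, and the oxygen meets the hydrogen-bearing carbon. And what of the bonds already there? C1-S5 drops to a single bond. C9-C3, a triple bond on the left, is a double bond on the right.

What is new in the product? It has a five-membered ring of C1, C9, C3, O4 and S5, with three of its atoms from the sulfine and two from the alkyne. It is drawn with no formal charges. C1 now bears its hydrogen, the aryl ring, S5 and C9, and it is a stereocentre. C3 now bears O4 beside its hydrogen.

Both barriers count from the separated molecules, at B3LYP-D3(BJ)/def2-SVP in the gas phase, with geometries and harmonic frequencies of that level; in this class two molecules meet at the saddle point. The energy that vibrations keep at absolute zero, the zero-point energy, differs between starting point and saddle point: that difference is added. This reaction's barrier: 4.5 kcal/mol in electronic energy, 5.6 kcal/mol with zero-point energy; the correction is +1.1 kcal/mol. Four in five of 615 counted reactions of the class show a correction from +0.7 kcal/mol to +1.3 kcal/mol, median +1.0 kcal/mol. Among these reactions a correction of +1.0 kcal/mol brought the electronic barrier to the one with zero-point energy, within a margin of 0.3 kcal/mol, in at least four cases in five. Here: 4.5 kcal/mol plus 1.0 kcal/mol makes 5.5 kcal/mol, against 5.6 kcal/mol computed: 0.1 kcal/mol apart, inside the margin. Oxidised sulfur needs a larger basis than def2-SVP. On the same geometries the more reliable ωB97M-V/def2-TZVP gives this step an electronic barrier of 14.6 kcal/mol.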